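`COc1ccc(/[CH:8]=[N+:6](/C)[O-:7])cc1.N#C[C:5]#[C:2]C#N`

Two new bonds have to be made, C8-C5 and O7-C2, in the reaction `COc1ccc(/[CH:8]=[N+:6](/C)[O-:7])cc1.N#C[C:5]#[C:2]C#N>>COc1ccc([C@@H:8]2[N:6](C)[O:7][C:2](C#N)=[C:5]2C#N)cc1`. No bond is drawn as cut outright; the others change in order. C8-N6 drops to a single bond, and C5-C2, the triple bond of the alkyne, is drawn as a double bond on the right. As drawn, from left to right, this step is a 1,3-dipolar cycloaddition of a nitrone to an alkyne.

In the left-hand molecule with the ring, C8 carries one hydrogen and the methoxyphenyl group and stands double-bonded to N6. N6 carries a methyl group and a formal positive charge, and O7, its other neighbour, carries a formal negative charge. The two ends of the chain C8, N6, O7 are the atoms that gain new bonds. In the other molecule, C2 and C5 are joined by the triple bond, and each carries one cyano group. These two carbons receive the ends of the chain: the new bonds join C5 to C8 and C2 to O7. On the right, the drawing shows a ring of five atoms, running C8, N6, O7, C2, C5 and back to C8. The formal charges on N6 and O7 are gone, both cyano groups stay on C2 and C5, and the methoxyphenyl group stays on C8, which now carries a drawn configuration.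

The path can now be followed from the reactant end to the product end. Unless the sentence names something else, read every energy as electronic energy at B3LYP-D3(BJ)/def2-SVP in the gas phase and every barrier as measured from the complex of the two partners. The bond orders are of Wiberg's kind, in the IAO basis and the charges are IAO charges. The path has a single stage. Where does the transition state lie? The transition state lies at 46% of the stretch of the path in which the bonds change. The pairs to read there are C8 with C5 and O7 with C2: 46% of the way along the stretch of the path in which the bonds change, the electronic energy at B3LYP-D3(BJ)/def2-SVP in the gas phase lies 12.5 kcal/mol above the complex of the two partners; C8-C5 measures 2.34 Å (bond order 0.25), O7-C2 measures 1.85 Å (0.46). How high is the barrier? Computed, the climb comes out as a 12.5 kcal/mol barrier above the complex of the two partners, in electronic energy at B3LYP-D3(BJ)/def2-SVP in the gas phase, set beside a 12.1 kcal/mol barrier above the complex of the two partners, in electronic energy at ωB97M-V/def2-TZVP//B3LYP-D3(BJ)/def2-SVP in the gas phase. How far have the two forming bonds come at the transition state? The two forming bonds have made 33% of their change in bond order at the transition state, on average: by that measure (under 40% early, over 60% late) it is early; where it lies on the way, in per cent of the stretch, is another measure.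

The next place to read C8-C5 and O7-C2 lies beyond the saddle point: 97% of the way along the stretch of the path in which the bonds change, the electronic energy at B3LYP-D3(BJ)/def2-SVP in the gas phase lies 20.2 kcal/mol below the complex of the two partners; C8-C5 measures 1.62 Å (bond order 0.88), O7-C2 measures 1.39 Å (1.03). The path goes on beyond the point at 97% of that stretch: the energy there is still 11.2 kcal/mol above the minimum at the product end of the path. The calculation gives a -31.4 kcal/mol reaction energy between the minima at the two ends of the path, in electronic energy at B3LYP-D3(BJ)/def2-SVP in the gas phase. This step's reaction energy is better taken from ωB97M-V/def2-TZVP, which on the same geometries gives -41.7 kcal/mol.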